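Start with what sits on the reacting atoms in `[CH2:3]=[S+:2][O-:5].C[C:7]#[C:1]c1ccc(C#N)cc1>>C[C:7]1=[C:1](c2ccc(C#N)cc2)[O:5][S:2][CH2:3]1`. As drawn, from left to right, this step is a 1,3-dipolar cycloaddition of a sulfine (a thiocarbonyl oxide) to an alkyne. What do you see on the left? The sulfine `[CH2:3]=[S+:2][O-:5]` is a chain of three heavy atoms: C3 is a methylene end, double-bonded to S2, and S2 is bonded to O5. S2 bears the formal positive charge and O5 the formal negative charge. C3 carries two hydrogens and no other group.

Now the alkyne `C[C:7]#[C:1]c1ccc(C#N)cc1`. Its triple bond joins C7 and C1. Which groups does it carry? C7 bears a methyl group. C1 bears a phenyl ring, and that ring has a cyano group at the para position. The cyano group is the same on both sides of the reaction as drawn. The two ends of the triple bond carry different groups, so the labels have to tell you how the partners meet. Which end of the sulfine goes to which end of the alkyne? C3 meets C7, the carbon with the methyl group, and O5 meets C1, the carbon with the aryl ring.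

What changes? Two bonds form: C3-C7 and O5-C1. C3-S2 drops to a single bond, and C7-C1 drops to a double bond. At the saddle point, the reacting atoms form a ring of five atoms: C3, S2, O5, C1 and C7.

What is new in the product `C[C:7]1=[C:1](c2ccc(C#N)cc2)[O:5][S:2][CH2:3]1`? It has a five-membered ring of one sulfur, one oxygen and three carbons, with a double bond between C7 and C1. The formal charges on S2 and O5 are gone. C7 now bears the methyl group and C3, C1 bears the aryl ring and O5, and C3 is a ring methylene between S2 and C7.

Gas phase, electronic energies, barriers from the complex of the two partners; the geometries come from B3LYP-D3(BJ)/def2-SVP. The barrier of this step: 19.7 kcal/mol at B3LYP-D3(BJ)/def2-SVP; 27.3 kcal/mol at ωB97M-V/def2-TZVP; the move, +7.6 kcal/mol. Eight of ten of the 40 steps of its class computed alike show a move between +5.9 kcal/mol and +7.6 kcal/mol, with a median of +6.9 kcal/mol: this step lies at the upper edge of that span. What to allow for on a next step of this class computed alike: 1.0 kcal/mol around the barrier at B3LYP-D3(BJ)/def2-SVP with the class's median added, as in eight of ten or more of these steps. This step's own sum, 26.6 kcal/mol, misses its barrier at ωB97M-V/def2-TZVP by 0.7 kcal/mol: within the allowance.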